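What changes in this azide and alkyne cycloaddition when the isopropyl group on the azide is replaced by a vinyl group?

Good question, and we can begin with the drawings alone. Here is the isopropyl reaction with its reacting atoms labelled: `CC(C)[N:5]=[N+:9]=[N-:1].C1COC([C:2]#[CH:8])O1>>CC(C)[n:5]1[n:9][n:1][c:2](C2OCCO2)[cH:8]1`. The vinyl reaction differs only in its azide, `C=C[N:5]=[N+:9]=[N-:1]`. The azide is a chain of three nitrogens, N5, N9 and N1, and the varied group sits directly on N5. The partner in both reactions is `[CH:8]#[C:2]C1OCCO1`: C8 is its terminal alkyne carbon, and C2 is the alkyne carbon that carries the dioxolane ring. Two bonds form, N5-C8 and N1-C2, and these close the triazole ring of the product. The one change stands on an atom that gains a bond.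

What might one foresee from these structures alone? The forecaster reasoned that the vinyl group would conjugate with the azide and draw electrons away from the reacting terminus. It reasoned that the acetal carbon would leave the alkyne mildly electron-poor, and that the main interaction would be the azide donating into the alkyne. A vinyl group should weaken that interaction. The forecaster expected the conjugation of the vinyl azide to be lost as N5 enters the ring, and that loss should add to the barrier of the vinyl member. The forecaster concluded that the isopropyl member would have the lower barrier and that the vinyl member would sit above it by a clear gap.

What follows is electronic energy at ωB97M-V/def2-TZVP on geometries from B3LYP-D3(BJ)/def2-SVP in the gas phase, with each barrier counted from the complex of the two partners, wherever nothing else is named. On the order of the two members, the blind forecast that the isopropyl member would have the lower barrier holds: the barrier in electronic energy above the complex of the two partners at ωB97M-V/def2-TZVP//B3LYP-D3(BJ)/def2-SVP in the gas phase for the vinyl member, 24.2 kcal/mol, is higher than that for the isopropyl member, 22.7 kcal/mol. The blind forecast of 2.0 kcal/mol for the gap by which the isopropyl member would lie below the other, both barriers taken in electronic energy above the complex of the two partners at ωB97M-V/def2-TZVP//B3LYP-D3(BJ)/def2-SVP in the gas phase, came out 0.5 kcal/mol too large, which counts as a hit. Read from one member to the other, the barrier in electronic energy above the complex of the two partners at ωB97M-V/def2-TZVP//B3LYP-D3(BJ)/def2-SVP in the gas phase of the isopropyl member lies 1.5 kcal/mol below that of the vinyl member.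

Now look at each transition state in turn. The charges are IAO charges and the bond orders are of Wiberg's kind, in the IAO basis, at B3LYP-D3(BJ)/def2-SVP. The transition state is early in both members. The varied group sits on N5, and the bond to ask about next is N5-C8. N5-C8 at the transition state of the vinyl member, 2.23 Å, is longer than that bond at the transition state of the isopropyl member, 2.18 Å. Then comes N1-C2, at the opposite end of the azide. N1-C2 at the transition state of the isopropyl member, 2.20 Å, is longer than that bond at the transition state of the vinyl member, 2.14 Å.

Each member can also be read on its own. Within the vinyl member, N5-C8 at the transition state of the vinyl member, 2.23 Å, is longer than N1-C2, 2.14 Å, and at the transition state of the vinyl member, N1-C2 and N5-C8 are about equally far along. Within the isopropyl member, N5-C8 at the transition state of the isopropyl member, 2.18 Å, and N1-C2, 2.20 Å, are about the same, and N5-C8 and N1-C2 are about equally far along at the transition state of the isopropyl member.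

Turning to the atom that carries the group, the charge on N5 at the transition state of the vinyl member, -0.17 e, is more positive than that at the transition state of the isopropyl member, -0.20 e. At the alkyne carbon with the dioxolane ring, the charge on C2 at the transition state of the vinyl member, -0.08 e, and that at the transition state of the isopropyl member, -0.09 e, are about the same. As for where the step ends, the reaction energy in electronic energy between the minima at the two ends of the path at ωB97M-V/def2-TZVP//B3LYP-D3(BJ)/def2-SVP in the gas phase for the vinyl member, -69.8 kcal/mol, is higher than that for the isopropyl member, -73.3 kcal/mol.

Does the N1-C2 distance at the transition state go along with the barrier here?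

In this pair the lower barrier in electronic energy above the complex of the two partners at ωB97M-V/def2-TZVP//B3LYP-D3(BJ)/def2-SVP in the gas phase goes with the longer N1-C2 distance at the transition state.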